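Start with what the drawings show. The first partner, `C[C:7](=[O:9])O`, is acetic acid: its carbon C7 carries a methyl group, a hydroxyl group and the doubly bonded oxygen O9. The second partner, `C[CH:6](N)[OH:5]`, has a carbon C6 that bears four different things: a methyl group, an amino group, the hydrogen H6 and the hydroxyl oxygen O5, which in turn holds H5. The products are `C[C:6](N)=[O:5]` and `C[CH:7](O)[OH:9]`. Two hydrogens change hands. H6-C6 breaks and C7-H6 forms. H5-O5 breaks and O9-H5 forms. On the drawn structures C6-O5 rises to a double bond, and C7-O9 drops to a single bond. The six reacting atoms, H5, O5, C6, H6, C7 and O9, close a ring at the transition state.

What would one expect from the structures alone? The forecaster reasoned that no intermediate could lie between the two transfers, yet it thought the two hydrogens would not have to move in step. The forecaster judged the hydrogen on oxygen to be the easy one, because shifting it toward O9 should cost little and should make C7 readier to take up H6. The forecaster argued that the acid carbon would be a reluctant taker of H6, so it expected H5-O5 to change before C7-H6 and the path to run in two stages. The forecaster thought the amino group on C6 should help the departure of H6, while it held that the product with two hydroxyl groups on one carbon would be the weaker side of the balance. From a step guessed to be about even in energy, a transition state in the middle was expected. The forecaster assumed that the poor taker would push the barrier toward the upper part of the range for such transfers.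

Now the path itself. Two conventions come with it: barriers are counted from the complex of the two partners; unless something else is named they are given in electronic energy, in the gas phase, at B3LYP-D3(BJ)/def2-SVP, and the bond orders are of Wiberg's kind, in the IAO basis. At the reactant end the thing to look at is how the two hydrogens stand between their old and new partners: 1% into the stretch of the path in which the bonds change, the electronic energy at B3LYP-D3(BJ)/def2-SVP in the gas phase stands at 19.5 kcal/mol above the complex of the two partners; C7-H6 is 1.97 Å long (bond order 0.03), O9-H5 is 1.81 Å long (0.07), H6-C6 is 1.10 Å long (0.90), H5-O5 is 0.97 Å long (0.80). The next thing to look for is the top of the climb. The calculation puts the summit at a barrier of 41.5 kcal/mol in electronic energy above the complex of the two partners at B3LYP-D3(BJ)/def2-SVP in the gas phase, and beside it stands a barrier of 46.2 kcal/mol in electronic energy above the complex of the two partners at ωB97M-V/def2-TZVP//B3LYP-D3(BJ)/def2-SVP in the gas phase. On the height, the blind forecast of 34.0 kcal/mol for the barrier in electronic energy above the complex of the two partners at B3LYP-D3(BJ)/def2-SVP in the gas phase came out 7.5 kcal/mol too low. As for the place of the summit, the transition state comes at 66% of the stretch of the path in which the bonds change, and the blind forecast that the transition state would be central holds: judged by how far the bond changes have come, the transition state is central.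

Do the four bonds to hydrogen go one after the other? For the two new bonds the calculation finds that along the path C7-H6 and O9-H5 change together. For the two old bonds it finds that along the path H6-C6 and H5-O5 change together. On the sequence, the blind forecast that H5-O5 would change before C7-H6 along the path stays open: the calculation does not settle it. On the form of the path, the forecast that the path would run in two stages does not hold: the path runs in one stage.

What remains is the product end, where the same four distances can be read again with the hydrogens at their new places: 99% into the stretch of the path in which the bonds change, the electronic energy at B3LYP-D3(BJ)/def2-SVP in the gas phase stands at 20.9 kcal/mol above the complex of the two partners; C7-H6 is 1.11 Å long (bond order 0.86), O9-H5 is 0.99 Å long (0.72), H6-C6 is 1.78 Å long (0.07), H5-O5 is 1.55 Å long (0.15).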